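`C[Si](C)(C)[N:4]=[N+:2]=[N-:5].COC(=O)[CH:3]=[CH2:1]>>COC(=O)[C@@H:3]1[N:5]=[N:2][N:4]([Si](C)(C)C)[CH2:1]1`

`C[Si](C)(C)[N:4]=[N+:2]=[N-:5].COC[CH:3]=[CH2:1]>>COC[C@H:3]1[N:5]=[N:2][N:4]([Si](C)(C)C)[CH2:1]1`

The two reactions shown share their class: either one, taken from left to right as drawn, is a 1,3-dipolar cycloaddition of an azide to an alkene.

The methoxycarbonyl member and the methoxymethyl member start from the same azide, a chain N4, N2, N5 with a trimethylsilyl group on N4, a positive formal charge on N2 and a negative formal charge on N5. Both also react at the same pair of alkene carbons: C1, a methylene end, and C3, which bears one hydrogen. Each left-hand side consists of two separate molecules, the azide and an alkene. Each right-hand side is a single molecule with a ring of five atoms, running N4, N2, N5, C3, C1 and back to N4, and it carries no formal charges. The right-hand side has two bonds that the left-hand side lacks: N4-C1 forms between the silyl-bearing nitrogen and the methylene end, and N5-C3 forms between the other terminal nitrogen and the substituted alkene carbon. C1-C3 drops to a single bond, and N4-N2 drops to a single bond. The changed group stands on C3, itself an atom whose bonds change: on the alkene carbon at the left, on the ring carbon bonded to N5 at the right. In the methoxycarbonyl member this group joins C3 through a carbonyl carbon that bears a methoxy oxygen; in the methoxymethyl member it joins C3 through a methylene carbon that bears a methoxy oxygen.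

The same structures, those optimised at B3LYP-D3(BJ)/def2-SVP, are used at both levels; lower means further towards the negative; at 1.0 kcal/mol or less apart, two reaction energies are too close to call; gas phase and electronic energy are common to the four reaction energies; right-hand side less left-hand side, taken between the separate, relaxed molecules of the two sides: that is either member's reaction energy. For the reaction energy at M06-2X/def2-TZVP the calculation returns -18.4 kcal/mol for the methoxycarbonyl member and -22.0 kcal/mol for the methoxymethyl member: a difference of 3.6 kcal/mol, and the methoxymethyl member lies lower. The methoxycarbonyl member has a reaction energy of -21.7 kcal/mol at ωB97M-V/def2-TZVP, the methoxymethyl member one of -25.3 kcal/mol; the difference comes to 3.6 kcal/mol, and the lower value belongs to the methoxymethyl member. The difference, the methoxymethyl member's reaction energy less the methoxycarbonyl member's, is itself a reaction energy: that of a formal exchange, the methoxymethyl member's reaction run forwards and the methoxycarbonyl member's run backwards. The step from M06-2X/def2-TZVP to ωB97M-V/def2-TZVP changes the reaction energy of the methoxycarbonyl member by -3.3 kcal/mol and that of the methoxymethyl member by -3.3 kcal/mol: the difference stays at -3.6 kcal/mol, the same to the tenth. The count for this class covers 837 pairs built from 758 reactions: the median shift of a reaction energy is 3.3 kcal/mol in size, the median change of a difference 0.2 kcal/mol; eight in ten differences change by 0.4 kcal/mol or less; for the 538 pairs that can be ranked at M06-2X/def2-TZVP, the ranking at ωB97M-V/def2-TZVP is the same in 514, reversed in none and too close to call in 24; this pair was itself counted for the class. On a further pair from this class, the difference at M06-2X/def2-TZVP serves as the estimate at ωB97M-V/def2-TZVP, to within 0.4 kcal/mol eight times out of ten; of the 538 ranked pairs the ranking survives in 514; one reaction energy alone shifts by 3.3 kcal/mol in the median, at least double the 0.2 kcal/mol of a difference; agreement between the two settings is counted; the accuracy of either level is a separate matter. The rule holds exactly here: the difference is the same to the tenth at both settings; and the methoxymethyl member keeps the lower reaction energy from M06-2X/def2-TZVP to ωB97M-V/def2-TZVP.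

How often such an estimate holds was counted on some computed cases of the class; for further cases it may hold less often.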